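Which bonds are made and which are lost when these two molecules join, and what sits on the atoms involved?

Take the drawing and look at the groups on the reacting atoms: `CC[C:9]#[N+:7][N-:5]C.CN(C)[C:8]#[N:4]>>CC[c:9]1[n:7][n:5](C)[c:8](N(C)C)[n:4]1`. The step drawn here, read from left to right, is a 1,3-dipolar cycloaddition of a nitrile imine to a cyano group.

The nitrile imine, `CC[C:9]#[N+:7][N-:5]C`, has its reacting part in the chain of C9, N7 and N5, with a triple bond between C9 and N7. An ethyl group sits on C9 and a methyl group on N5. As drawn, N7 carries a formal positive charge and N5 a formal negative charge. The other molecule, `CN(C)[C:8]#[N:4]`, holds the cyano group, with a triple bond between C8 and N4. A dimethylamino group sits on C8, while N4 is a terminal nitrogen with no substituent.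

The product side has one molecule, `CC[c:9]1[n:4][c:8](N(C)C)[n:5](C)[n:7]1`, a five-membered ring of two carbons and three nitrogens, drawn with no formal charges. Two bonds form to close it. C9-N4 is a new bond from the ethyl-bearing carbon to the terminal nitrogen of the cyano group, and N5-C8 is a new bond from the methyl-bearing nitrogen to the cyano carbon. Each of the two triple bonds, between C9 and N7 and between N4 and C8, is a ring bond on the product side, and neither is triple there.

Everything here is at B3LYP-D3(BJ)/def2-SVP in the gas phase, the geometries and harmonic frequencies too; the class is one in which two molecules become one; both reaction energies are differences between the separate, relaxed molecules of the two sides, product side less reactant side. The correction of this step is +5.5 kcal/mol: its reaction energy is -87.1 kcal/mol in electronic energy and -81.6 kcal/mol with zero-point energy. Zero-point energy is what vibrations hold even at absolute zero; where two molecules join, part of their translation and rotation turns into new vibrations, which add to the product side's zero-point energy. For the 22,029 computed steps of whatever class in which two molecules become one, the largest with 28 non-hydrogen atoms, the corrections centre on a median of +4.5 kcal/mol, with four in five between +3.4 kcal/mol and +5.6 kcal/mol; without a class to go by, the estimate is the electronic reaction energy plus 4.5 kcal/mol, give or take 1.1 kcal/mol. That count is mostly of cycloadditions, though, and a whole class of any kind can lie outside its margin. +5.4 kcal/mol is the median correction of 63 counted steps of this one class; four in five of them lie from +5.0 kcal/mol to +6.5 kcal/mol; this step lies inside that range. For a further step of the class: add 5.4 kcal/mol to its electronic reaction energy to obtain the one with zero-point energy; margin 1.1 kcal/mol (how far that range reaches from its median); neither margin says how accurate a reaction energy is at this level: each measures the spread of the correction. On this step, by the count of molecules alone, -87.1 kcal/mol plus 4.5 kcal/mol gives -82.6 kcal/mol, 1.0 kcal/mol from the computed -81.6 kcal/mol: inside the count's margin of 1.1 kcal/mol. The class's rule, worked likewise: -87.1 kcal/mol plus 5.4 kcal/mol gives -81.7 kcal/mol, 0.1 kcal/mol from the computed -81.6 kcal/mol, inside the class's margin of 1.1 kcal/mol; on this step the class's rule is the closer of the two.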